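Question: which bonds change in `[N-:2]=[N+:9]=[O:7].CC(C)C[CH:8]=[CH2:6]>>CC(C)C[C@H:8]1[O:7][N:9]=[N:2][CH2:6]1`, and how far is its barrier corrected? The alkene `CC(C)C[CH:8]=[CH2:6]` carries an isobutyl group and one hydrogen on C8; its other alkene carbon, C6, is a methylene end. In `[N-:2]=[N+:9]=[O:7]`, O7 and N2 are the two ends of the chain, with the formal positive charge on the central N9 and the formal negative charge on N2. The step drawn here, read from left to right, is a 1,3-dipolar cycloaddition of nitrous oxide to an alkene. Two bonds form: O7-C8 joins oxygen to the substituted alkene carbon, and N2-C6 joins the terminal nitrogen to the methylene carbon. C8-C6 and O7-N9 each drop to a single bond. The product `CC(C)C[C@@H:8]1[CH2:6][N:2]=[N:9][O:7]1` holds a new five-membered ring, free of formal charges, where C8 bears O7 and the isobutyl group and C6 bears N2.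

The two barriers are taken from the separated molecules; one level serves throughout, B3LYP-D3(BJ)/def2-SVP in the gas phase, for geometries and harmonic frequencies too; in this class two molecules meet at the saddle point. Vibrations keep half a quantum each even at absolute zero: the zero-point energy; its change on the way to the saddle point goes into the barrier. In electronic energy the barrier is 22.4 kcal/mol, with zero-point energy 23.6 kcal/mol: this step's correction comes to +1.2 kcal/mol. Counted over 284 of the class's steps, the correction has a median of +1.0 kcal/mol; the middle four fifths reach from +0.7 kcal/mol to +1.2 kcal/mol; the step told here lies at the upper end of that range. Adding 1.0 kcal/mol to the electronic barrier of each of these steps gave the one with zero-point energy to within 0.3 kcal/mol in at least four cases in five: the margin to keep. The rule's answer for this step is 23.4 kcal/mol, the calculated barrier 23.6 kcal/mol; they part by 0.2 kcal/mol: inside the margin.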